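Student: When this cyclic azo compound gives up dinitrogen, what happens along the way, and how high is the climb?

Start with what the drawing shows. The reactant `N#CC[C@@H:1]1[CH:3]=[CH:2][CH2:9][N:7]=[N:8]1` is a six-membered ring. Going round it, C1 is bonded to C3, C3 is doubly bonded to C2, C2 is bonded to the methylene carbon C9, C9 is bonded to N7, N7 is doubly bonded to N8, and N8 is bonded back to C1. C1 carries one hydrogen and a cyanomethyl group, in which a methylene carbon separates the cyano group from the ring. C9 carries only hydrogens. The products are the diene `[CH2:9]=[CH:2]/[CH:3]=[CH:1]/CC#N` and dinitrogen `[N:7]#[N:8]`. To get there, C1-N8 breaks and C9-N7 breaks. In the carbon chain, C1-C3 rises to a double bond, C2-C9 rises to a double bond, and C3-C2 drops to a single bond. The azo double bond between N7 and N8 becomes the triple bond of free dinitrogen.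

What would one expect from the structures alone? A forecaster who saw no number of the calculation reasoned that the step should release a great deal of energy, since the azo unit would tighten into dinitrogen and the carbons would settle into a conjugated diene. It reasoned that the transition state should therefore be early. The forecaster thought that the cyanomethyl group would let C1 carry developing radical or allylic character better than the unsubstituted C9 could, so it expected C1-N8 to change before C9-N7. It also expected both bonds to lengthen in one continuous motion through a single transition state, so that the path would run in one stage. For the barrier the forecaster argued that the carbon-nitrogen bonds should be weak and that the cyanomethyl group would matter little.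

Now to the computed path. Two conventions come in here: what follows is electronic energy at B3LYP-D3(BJ)/def2-SVP in the gas phase wherever nothing else is named, with each barrier counted from the minimum at the reactant end of the path, and bond orders are Wiberg bond orders in the IAO basis.

Look at the ring's carbon-nitrogen links near the reactant end of the path: at 3% of the stretch of the path in which the bonds change the electronic energy at B3LYP-D3(BJ)/def2-SVP in the gas phase is 3.2 kcal/mol above the minimum at the reactant end of the path, with C1-N8 at 1.62 Å (bond order 0.85), C9-N7 at 1.56 Å (0.90). Keep your eye on these links and ask where the top of the hill comes. In the calculation, the transition state comes at 27% of the stretch of the path in which the bonds change. As to its position, the blind forecast that the transition state would be early holds: judged by how far the bond changes have come, the transition state is early.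

How high is that top? The path itself shows a barrier in electronic energy above the minimum at the reactant end of the path at B3LYP-D3(BJ)/def2-SVP in the gas phase that comes to 9.4 kcal/mol. A single-point energy on the same geometries yields a barrier in electronic energy above the minimum at the reactant end of the path at ωB97M-V/def2-TZVP//B3LYP-D3(BJ)/def2-SVP in the gas phase that comes to 12.9 kcal/mol. Set against the first of these, the blind forecast of 22.0 kcal/mol for the barrier in electronic energy above the minimum at the reactant end of the path at B3LYP-D3(BJ)/def2-SVP in the gas phase lies 12.6 kcal/mol over the calculated value.

Next, the sequence of the carbon-nitrogen links. At the transition state, C1-N8 and C9-N7 are about equally far along. The blind forecast that C1-N8 would change before C9-N7 along the path stays open: the calculation does not settle it.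

Concerning the shape of the profile, the forecast that the path would run in one stage holds: the path runs in one stage.

Finally, see where the nitrogen atoms stand relative to C1 and C9 near the product end: at 98% of the stretch of the path in which the bonds change the electronic energy at B3LYP-D3(BJ)/def2-SVP in the gas phase is 20.8 kcal/mol below the minimum at the reactant end of the path, with C1-N8 at 2.47 Å (bond order 0.06), C9-N7 at 2.56 Å (0.05).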